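`O=[S:9]1(=O)[CH2:4][CH:1]=[CH:6][C:8](c2ccccc2)=[CH:10][CH2:7]1`

The question is what stands on the two sides of this step and which bonds change between them. S9 carries two doubly bonded oxygens and sits between C4 and C7, two methylene groups that each carry two hydrogens and no further group. C4 is bonded on its other side to C1, and C7 to C10. C1, C6 and C10 each carry one hydrogen; the phenyl group stands on C8, the ring carbon next to C10. The step as drawn is `O=[S:9]1(=O)[CH2:4][CH:1]=[CH:6][C:8](c2ccccc2)=[CH:10][CH2:7]1>>O=[S:9]=O.c1ccc(/[C:8](=[CH:6]/[CH:1]=[CH2:4])[CH:10]=[CH2:7])cc1`. The step drawn here, read from left to right, is a cheletropic loss of sulfur dioxide from a 2,7-dihydrothiepine 1,1-dioxide to a hexa-1,3,5-triene whose middle double bond is cis along the chain. On the left stands a single molecule, a seven-membered ring made of six carbons and S9, with its drawn double bonds at C1-C6 and C8-C10. On the right stand two molecules, sulfur dioxide `O=[S:9]=O` and the phenyl-bearing triene `[CH2:4]=[CH:1]/[CH:6]=[C:8](\[CH:10]=[CH2:7])c1ccccc1`. Two bonds break, C4-S9 and C7-S9, and the ring opens. S9 ends up bonded to its oxygens alone. The drawing shows no new bond between atoms that were unbonded on the left. C4-C1 rises to a double bond, C6-C8 rises to a double bond and C10-C7 rises to a double bond. C1-C6 drops to a single bond, and C8-C10 drops to a single bond. The six carbons now form an open chain in the order C4, C1, C6, C8, C10, C7, with C4 and C7 as its methylene ends. Electronic energies in the gas phase are used throughout; the geometries come from B3LYP-D3(BJ)/def2-SVP and stay the same at both levels; by reaction energy is meant the difference between the separate, relaxed molecules of the two sides. This step's reaction energy reads 5.2 kcal/mol at B3LYP/def2-SVP and 14.0 kcal/mol at B3LYP-D3(BJ)/def2-SVP: the reaction energy shifts by +8.8 kcal/mol. Over 137 counted steps of this class, shifts run from +8.4 kcal/mol to +9.9 kcal/mol in eight cases of ten, with a median of +8.9 kcal/mol; this step, one of those counted, lies inside that span. As to a further step of the class, the class's rule gives its reaction energy at B3LYP-D3(BJ)/def2-SVP as the one at B3LYP/def2-SVP plus 8.9 kcal/mol, give or take 1.0 kcal/mol, that span's farthest reach from its median; it is the shift's spread that the margin measures: how near either level comes to the true value is another matter. Applied to this step, the rule turns 5.2 kcal/mol into 14.1 kcal/mol (plus 8.9 kcal/mol); the value computed at B3LYP-D3(BJ)/def2-SVP is 14.0 kcal/mol; the difference, 0.1 kcal/mol, is inside the margin. For steps of this kind the more reliable ωB97M-V/def2-TZVP puts the reaction energy about 7 kcal/mol higher than B3LYP-D3(BJ)/def2-SVP does, which would make it about +21 kcal/mol for this step.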